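`Fc1ccccc1-[c:2]1[n:5][n:4][n:1](-c2ccccc2)[n:9]1`

Look first at what sits on the ring. The tetrazole is a five-membered ring of one carbon and four nitrogens. C2 bears an ortho-fluorophenyl group and N1 bears a plain phenyl group. N4, N5 and N9 carry no group at all. As drawn, the whole step is `Fc1ccccc1-[c:2]1[n:5][n:4][n:1](-c2ccccc2)[n:9]1>>Fc1ccccc1[C:2]#[N+:9][N-:1]c1ccccc1.[N:5]#[N:4]`. The step drawn here, read from left to right, is a loss of dinitrogen from a 2,5-disubstituted tetrazole to a nitrile imine. Two ring bonds must break, C2-N5 and N1-N4. On the right stands a chain of C2, N9 and N1, drawn with a triple bond between C2 and N9, a positive charge on N9 and a negative charge on N1. Beside it stands free dinitrogen, made of N4 and N5.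

The forecaster reasoned that the phenyl group on N1 would help carry the negative charge of the product. It reasoned that the aryl group on C2 would conjugate with the carbon end of the dipole. Both aryl groups should therefore ease the product and, to a lesser degree, the barrier. The forecaster judged that the price of giving up the stable ring would stand against them. The reaction energy should then be uphill, with dinitrogen and the aryl groups keeping the cost in check.

Now for the climb. Energies are given in electronic energy at ωB97M-V/def2-TZVP//B3LYP-D3(BJ)/def2-SVP in the gas phase, unless something else is named, and a barrier is counted from the reactant at its lowest located minimum. How high is the saddle point? The calculation finds a barrier in electronic energy above the reactant at its lowest located minimum at ωB97M-V/def2-TZVP//B3LYP-D3(BJ)/def2-SVP in the gas phase that comes to 46.6 kcal/mol. The blind forecast of 40.0 kcal/mol for the barrier in electronic energy above the reactant at its lowest located minimum at ωB97M-V/def2-TZVP//B3LYP-D3(BJ)/def2-SVP in the gas phase lies 6.6 kcal/mol under the calculated value.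

The minimum at the end of the path is a second place to count from, and from there the path shows a barrier in electronic energy above the minimum at the reactant end of the path at ωB97M-V/def2-TZVP//B3LYP-D3(BJ)/def2-SVP in the gas phase that comes to 46.7 kcal/mol.

Next comes the choice of method: the barrier in electronic energy above the reactant at its lowest located minimum in the gas phase, always with the saddle point and the minima on both sides as optimised at B3LYP-D3(BJ)/def2-SVP, comes to 37.7 kcal/mol at B3LYP-D3(BJ)/def2-SVP, 37.5 kcal/mol at B3LYP/6-31G(d), 37.5 kcal/mol at B3LYP-D3(BJ)/6-31G(d), 47.6 kcal/mol at M06-2X/6-31G(d) and 46.6 kcal/mol at ωB97M-V/def2-TZVP. Three shifts spell this out. Set against B3LYP-D3(BJ)/def2-SVP, B3LYP/6-31G(d)//B3LYP-D3(BJ)/def2-SVP moves the barrier, counted from the reactant at its lowest located minimum, by 0.2 kcal/mol, which counts as about the same, both in electronic energy in the gas phase. Then set against B3LYP-D3(BJ)/def2-SVP, B3LYP-D3(BJ)/6-31G(d)//B3LYP-D3(BJ)/def2-SVP moves the barrier, counted from the reactant at its lowest located minimum, by 0.2 kcal/mol, which counts as about the same, both in electronic energy in the gas phase. Finally, set against B3LYP-D3(BJ)/def2-SVP, M06-2X/6-31G(d)//B3LYP-D3(BJ)/def2-SVP raises the barrier, counted from the reactant at its lowest located minimum, by 9.9 kcal/mol, both in electronic energy in the gas phase.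

Solvent comes last. Going from the gas phase to a conductor-like polarizable continuum model of acetonitrile at B3LYP-D3(BJ)/def2-SVP, in electronic energy, raises the barrier, counted from the reactant at its lowest located minimum, by 1.7 kcal/mol, and going from the gas phase to the SMD (solvation model based on density) continuum model of acetonitrile at B3LYP-D3(BJ)/def2-SVP, in electronic energy, raises the barrier, counted from the reactant at its lowest located minimum, by 2.7 kcal/mol. Going from the gas phase to the SMD (solvation model based on density) continuum model of toluene at B3LYP-D3(BJ)/def2-SVP, in electronic energy, raises the barrier, counted from the reactant at its lowest located minimum, by 1.9 kcal/mol.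

Where does the step lead? The path ends with a reaction energy of 19.9 kcal/mol in electronic energy between the minima at the two ends of the path at ωB97M-V/def2-TZVP//B3LYP-D3(BJ)/def2-SVP in the gas phase. The same two minima show a reaction energy of 16.4 kcal/mol in electronic energy between the minima at the two ends of the path at B3LYP-D3(BJ)/def2-SVP in the gas phase. The product pair shows a reaction energy of 21.7 kcal/mol in electronic energy between the separate, relaxed molecules of the two sides at ωB97M-V/def2-TZVP//B3LYP-D3(BJ)/def2-SVP in the gas phase. The blind forecast of 14.0 kcal/mol for the reaction energy in electronic energy between the separate, relaxed molecules of the two sides at ωB97M-V/def2-TZVP//B3LYP-D3(BJ)/def2-SVP in the gas phase lies 7.7 kcal/mol under the calculated value.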